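Two bonds have to form in `CC(C)/[CH:8]=[S+:6]/[O-:9].N#CC[C:4]#[CH:1]>>CC(C)[C@@H:8]1[S:6][O:9][C:4](CC#N)=[CH:1]1`: C8-C1 and O9-C4. The drawing shows no bond broken outright, while C8-S6 drops to a single bond and C1-C4 goes from triple to double. C8 carries the isopropyl group, C4 the cyanomethyl group, and the new ring runs through C8, S6, O9, C4 and C1, five atoms in all. The step drawn here, read from left to right, is a 1,3-dipolar cycloaddition of a sulfine (a thiocarbonyl oxide) to an alkyne. This sulfine has two forms, and this step starts from the one with the larger group on carbon across from the oxygen; its barrier and reaction energy count from that form alone.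

How high does the path climb on the way to that ring, and which of several correct numbers is meant by the barrier? Energies are given in electronic energy at ωB97M-V/def2-TZVP//B3LYP-D3(BJ)/def2-SVP in the gas phase and a barrier is counted from the separated molecules, unless something else is named. The calculation arrives at a barrier that comes to 18.4 kcal/mol above the separated molecules, in electronic energy at ωB97M-V/def2-TZVP//B3LYP-D3(BJ)/def2-SVP in the gas phase.

What happens when the bare electronic energy gains its corrections? Zero-point energy is the vibrational energy that a molecule keeps even in its lowest state. With that term in place the saddle point carries a barrier that comes to 19.4 kcal/mol above the separated molecules, in electronic energy with zero-point energy at ωB97M-V/def2-TZVP//B3LYP-D3(BJ)/def2-SVP in the gas phase. As a shift, at B3LYP-D3(BJ)/def2-SVP in the gas phase, electronic energy with zero-point energy in place of electronic energy moves the barrier, counted from the separated molecules, by 1.0 kcal/mol: the two values count as about the same. Enthalpy is the next stop, with a barrier that comes to 18.9 kcal/mol above the separated molecules, in enthalpy at ωB97M-V/def2-TZVP//B3LYP-D3(BJ)/def2-SVP in the gas phase. Seen as a shift, at B3LYP-D3(BJ)/def2-SVP in the gas phase, enthalpy in place of electronic energy moves the barrier, counted from the separated molecules, by 0.5 kcal/mol: the two values count as about the same.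

And free energy? The harmonic version stands at a barrier that comes to 31.8 kcal/mol above the separated molecules, in free energy (harmonic, 1 atm) at ωB97M-V/def2-TZVP//B3LYP-D3(BJ)/def2-SVP in the gas phase. Put as a change, at B3LYP-D3(BJ)/def2-SVP in the gas phase, free energy (harmonic, 1 atm) in place of electronic energy raises the barrier, counted from the separated molecules, by 13.4 kcal/mol. Low modes are the next choice, and the treatment after Grimme brings a barrier that comes to 32.7 kcal/mol above the separated molecules, in free energy (low modes after Grimme, 1 atm) at ωB97M-V/def2-TZVP//B3LYP-D3(BJ)/def2-SVP in the gas phase. In the same terms, at B3LYP-D3(BJ)/def2-SVP in the gas phase, free energy (low modes after Grimme, 1 atm) in place of electronic energy raises the barrier, counted from the separated molecules, by 14.3 kcal/mol.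

What remains is the standard state. The other standard state brings a barrier that comes to 29.9 kcal/mol above the separated molecules, in free energy (harmonic, 1 M) at ωB97M-V/def2-TZVP//B3LYP-D3(BJ)/def2-SVP in the gas phase. Its partner with the treated low modes is a barrier that comes to 30.8 kcal/mol above the separated molecules, in free energy (low modes after Grimme, 1 M) at ωB97M-V/def2-TZVP//B3LYP-D3(BJ)/def2-SVP in the gas phase. Put as changes, at B3LYP-D3(BJ)/def2-SVP in the gas phase, free energy (harmonic, 1 M) in place of electronic energy raises the barrier, counted from the separated molecules, by 11.5 kcal/mol, and at B3LYP-D3(BJ)/def2-SVP in the gas phase, free energy (low modes after Grimme, 1 M) in place of electronic energy raises the barrier, counted from the separated molecules, by 12.4 kcal/mol.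

Do the same structures give the same barrier under other methods? One set of structures, the saddle point and the minima on both sides as optimised at B3LYP-D3(BJ)/def2-SVP, gives a barrier in electronic energy above the separated molecules in the gas phase of 7.9 kcal/mol at B3LYP-D3(BJ)/def2-SVP, 15.2 kcal/mol at B3LYP/6-31G(d), 13.1 kcal/mol at M06-2X/6-311+G(d,p), 12.9 kcal/mol at ωB97X-D/def2-SVP and 18.4 kcal/mol at ωB97M-V/def2-TZVP. Against the level of the geometries, going from B3LYP-D3(BJ)/def2-SVP to B3LYP/6-31G(d)//B3LYP-D3(BJ)/def2-SVP, in electronic energy in the gas phase, raises the barrier, counted from the separated molecules, by 7.3 kcal/mol. In the same way, going from B3LYP-D3(BJ)/def2-SVP to M06-2X/6-311+G(d,p)//B3LYP-D3(BJ)/def2-SVP, in electronic energy in the gas phase, raises the barrier, counted from the separated molecules, by 5.2 kcal/mol. The remaining comparison is that going from B3LYP-D3(BJ)/def2-SVP to ωB97X-D/def2-SVP//B3LYP-D3(BJ)/def2-SVP, in electronic energy in the gas phase, raises the barrier, counted from the separated molecules, by 5.0 kcal/mol.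

Where does the step lead? The path shows a -52.5 kcal/mol reaction energy between the minima at the two ends of the path, in electronic energy at ωB97M-V/def2-TZVP//B3LYP-D3(BJ)/def2-SVP in the gas phase. The step reaches a -62.7 kcal/mol reaction energy between the minima at the two ends of the path, in electronic energy at B3LYP-D3(BJ)/def2-SVP in the gas phase.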